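`CC(=O)/[CH:6]=[N+:4](/C)[O-:2].C[C:5](C)=[CH:7][N+](=O)[O-]`

Five atoms make up the ring in which the bonds change: C6, N4 and O2 on the left-hand molecule, C5 and C7 on the right-hand one. The labels mark them in the reaction as drawn: `CC(=O)/[CH:6]=[N+:4](/C)[O-:2].C[C:5](C)=[CH:7][N+](=O)[O-]>>CC(=O)[C@@H:6]1[N:4](C)[O:2][C@H:7]([N+](=O)[O-])[C:5]1(C)C`

As drawn, from left to right, this step is a 1,3-dipolar cycloaddition of a nitrone to an alkene.

Take the left side atom by atom. In the nitrone, C6 carries one hydrogen and an acetyl group and is joined by a double bond to N4. N4 bears a methyl group and a formal positive charge. O2 is bonded to N4 and carries a formal negative charge. In the alkene, C5 carries two methyl groups and is joined by a double bond to C7, and C7 carries one hydrogen and the nitro group.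

Now the drawn product. C6 is bonded to C5 and O2 is bonded to C7, so a five-membered ring closes, running C6, N4, O2, C7, C5 and back to C6. Two bonds form: C6-C5 and O2-C7. C6-N4 drops to a single bond, and C5-C7 drops to a single bond. The formal charges on N4 and O2 are gone on this side. The acetyl group on C6, the methyl group on N4, the two methyl groups on C5 and the nitro group on C7 remain as substituents of the ring, and C6 and C7 are drawn as stereocentres.

The transition state in the calculation is exo, with the nitro group as the reference group, and s-trans at the carbonyl group on C6. The path has a single stage. For the energies on this path, unless something else is named, barriers are counted from the complex of the two partners and given in electronic energy, in the gas phase, at B3LYP-D3(BJ)/def2-SVP. For its bonds, the bond orders are of Wiberg's kind, in the IAO basis.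

How far apart do C6 and C5 stand, and O2 and C7, at a point on the way to the transition state? The point at 24% of the stretch of the path in which the bonds change has an electronic energy at B3LYP-D3(BJ)/def2-SVP in the gas phase of 15.6 kcal/mol above the complex of the two partners, with 2.45 Å for C6-C5 (bond order 0.15), 2.29 Å for O2-C7 (0.14).

How high does the transition state stand? The calculation places it at a barrier of 21.9 kcal/mol in electronic energy above the complex of the two partners at B3LYP-D3(BJ)/def2-SVP in the gas phase. Beside it stands a barrier of 24.4 kcal/mol in electronic energy above the complex of the two partners at ωB97M-V/def2-TZVP//B3LYP-D3(BJ)/def2-SVP in the gas phase.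

Where on the path does the transition state lie? 50% of the stretch of the path in which the bonds change lies before the transition state. Early or late is judged here by the bond orders: on average the two forming bonds have come 43% of their way at the transition state (early under 40%, late over 60%), which makes it central; the place on the way, in per cent of the stretch, is a second measure.

What do C6-C5 and O2-C7 look like at a point beyond the transition state? The point at 76% of the stretch of the path in which the bonds change has an electronic energy at B3LYP-D3(BJ)/def2-SVP in the gas phase of 11.1 kcal/mol above the complex of the two partners, with 1.76 Å for C6-C5 (bond order 0.80), 1.76 Å for O2-C7 (0.72). At 76% of that stretch the path is not yet at its end: the energy there lies 26.0 kcal/mol above the minimum at the product end of the path. For the whole step, the calculation gives a -14.9 kcal/mol reaction energy in electronic energy between the minima at the two ends of the path at B3LYP-D3(BJ)/def2-SVP in the gas phase. On the same geometries the more reliable ωB97M-V/def2-TZVP gives this step a reaction energy of -24.9 kcal/mol.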